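What does this step do to its atoms, and how does it stand among the steps of its class?

In `FC(F)c1ccc([C:2]#[N+:7][S-:4])cc1.N#C[C:1]#[C:3]C#N>>N#C[c:1]1[c:2](-c2ccc(C(F)F)cc2)[n:7][s:4][c:3]1C#N`, C2 carries a phenyl ring with a difluoromethyl group para to it, and C1 and C3 each carry a cyano group. The step drawn here, read from left to right, is a 1,3-dipolar cycloaddition of a nitrile sulfide to an alkyne.

The nitrile sulfide `FC(F)c1ccc([C:2]#[N+:7][S-:4])cc1` has a chain of three reacting atoms, C2, N7 and S4. C2-N7 is drawn as a triple bond, N7 bears a formal positive charge, and S4, at the end of the chain, bears a formal negative charge. The alkyne `N#C[C:1]#[C:3]C#N` has its triple bond at C1-C3. Its two ends carry the same group, so C1 and C3 are alike as drawn.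

Two molecules stand on the left and one on the right, and every atom of both reappears in the product `N#C[c:3]1[s:4][n:7][c:2](-c2ccc(C(F)F)cc2)[c:1]1C#N`, an isothiazole. Its five-membered ring runs C1, C2, N7, S4, C3. Two bonds form: C2-C1 joins the nitrile sulfide's carbon to one alkyne carbon, and S4-C3 joins its sulfur to the other. S4 now has two ring neighbours, N7 and C3. No connection between atoms is gone. C2-N7 is a triple bond on the left and a ring bond on the right, and C1-C3 likewise. The product is drawn with no formal charges.

Both levels are run on one set of geometries, from B3LYP-D3(BJ)/def2-SVP; each reaction energy is taken between the separate, relaxed molecules of the two sides; all energies are electronic energies in the gas phase. The reaction energy of this step is -80.8 kcal/mol at M06-2X/def2-TZVP, -88.5 kcal/mol at ωB97M-V/def2-TZVP; that is a shift of -7.7 kcal/mol. In this class, with 396 steps counted, the same change of level shifts the reaction energy by -6.8 kcal/mol in the median, by -7.8 kcal/mol to -5.9 kcal/mol in eight of ten; this step, one of those counted, lies inside that span. Given a further step of the class, the estimate of the reaction energy at ωB97M-V/def2-TZVP is the value at M06-2X/def2-TZVP less 6.8 kcal/mol, allowing 1.0 kcal/mol, that span's farthest reach from its median; what the margin covers is the shift's spread among the counted steps, not the error of either level. On this step: -80.8 kcal/mol less 6.8 kcal/mol gives -87.6 kcal/mol; the calculation at ωB97M-V/def2-TZVP has -88.5 kcal/mol; the two values lie 0.9 kcal/mol apart, inside the margin.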